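On the drawn structures, the reacting atoms of `C[C:7]#[N+:8][CH2-:4]` are the two ends of a three-atom chain. C7 carries a methyl group and stands next to N8, which bears the positive formal charge, while C4 is a methylene end with the negative formal charge. In the alkyne `C[C:1]#[C:3]c1cccc(C#N)c1`, C1 carries a methyl group and C3 carries a benzene ring with a cyano group at the meta position. Neither carbon of the triple bond C1-C3 bears a hydrogen, and each can bond to either end of the chain. That gives a fork. In path 1, drawn as `C[C:7]#[N+:8][CH2-:4].C[C:1]#[C:3]c1cccc(C#N)c1>>C[C:7]1=[N:8][CH2:4][C:3](c2cccc(C#N)c2)=[C:1]1C`, C7-C1 and C4-C3 form. In path 2, drawn as `C[C:7]#[N+:8][CH2-:4].C[C:1]#[C:3]c1cccc(C#N)c1>>C[C:7]1=[N:8][CH2:4][C:1](C)=[C:3]1c1cccc(C#N)c1`, C7-C3 and C4-C1 form. The products are `C[C:7]1=[N:8][CH2:4][C:3](c2cccc(C#N)c2)=[C:1]1C` and `C[C:7]1=[N:8][CH2:4][C:1](C)=[C:3]1c1cccc(C#N)c1`, and each holds a five-membered ring with one nitrogen. Path 1 places the two methyl groups on C7 and C1, neighbours in the ring. Path 2 places the aryl ring on C3, beside the methyl-bearing C7, and puts the methyl-bearing C1 beside the methylene carbon C4.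

From these structures the forecaster reasoned that C4 would be the nucleophilic, carbanion-like end and C7 the electrophilic end, a premise that is probably mistaken, since the nucleophilic end of a simple nitrile ylide is usually the nitrile carbon, here C7. It reasoned that the aryl ring would pull electron density toward C3. The cyano group should sharpen this polarisation even from the meta position. The forecaster thought that the methyl group on C1 would be a weak donor and would do little to reverse it. The forecaster expected that the larger lobe of the empty alkyne orbital would sit on C1. On the forecaster's premise about C4, matching large lobe with large lobe should pair C4 with C1 and C7 with C3, the pairing of path 2. The forecaster argued that charge developing on C3 would spread into the ring and toward the cyano group. On the same premise, path 1 would instead put developing charge on a methyl-bearing carbon with no such help. The forecaster judged that the electronic argument would outweigh the contact between the aryl ring and the methyl group on C7. The forecaster expected that path 2 would have the lower barrier.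

Unless something else is named, an energy here is an electronic energy at ωB97M-V/def2-TZVP on geometries from B3LYP-D3(BJ)/def2-SVP in the gas phase, and a barrier is counted from the separated molecules. As for the barriers, the blind forecast that path 2 would have the lower barrier does not hold: the barrier in electronic energy above the separated molecules at ωB97M-V/def2-TZVP//B3LYP-D3(BJ)/def2-SVP in the gas phase on path 1, 8.5 kcal/mol, and that on path 2, 8.4 kcal/mol, are about the same.

The geometry of the two saddle points is the next thing to read. Each is described by two distances, one for each new bond. On path 1 the aryl-bearing C3 pairs with the methylene carbon C4, and the methyl-bearing C1 pairs with C7: C7-C1 at the transition state of path 1, 2.34 Å, is shorter than C4-C3, 2.62 Å. On path 2 the pairing is crossed, with C1 going to C4 and C3 going to C7: C4-C1 at the transition state of path 2, 2.45 Å, is shorter than C7-C3, 2.50 Å.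

Distances alone leave open how far the bonding has come. By bond order is meant the Wiberg bond order in the IAO basis, at B3LYP-D3(BJ)/def2-SVP. Set side by side, the two paths are about the same in the mean share of their change in bond order that the two forming bonds have made and the synchronicity, all at the transition state. For the place of these saddle points along the path, the transition state is early in both paths.

Both paths end in the ring drawn above, with the triple bonds C1-C3 and C7-N8 drawn as double bonds. At the product end, the reaction energy in electronic energy between the separate, relaxed molecules of the two sides at ωB97M-V/def2-TZVP//B3LYP-D3(BJ)/def2-SVP in the gas phase on path 1, -95.2 kcal/mol, and that on path 2, -95.0 kcal/mol, are about the same. The same saddle points also carry a second pair of barriers: the barrier in electronic energy above the separated molecules at B3LYP-D3(BJ)/def2-SVP in the gas phase on path 1, 5.2 kcal/mol, and that on path 2, 5.3 kcal/mol, are about the same. Returning to the main pair, the barrier in electronic energy above the separated molecules at ωB97M-V/def2-TZVP//B3LYP-D3(BJ)/def2-SVP in the gas phase of path 2 and that of path 1 lie 0.1 kcal/mol apart, which counts as about the same. Path 2 and path 1 lie too close to name a winner.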